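`C[C@@H]1[C@@H](C=O)[C@@H:3]2[CH:1]=[N:8][C@H:4]1[N:7]=[N:2]2>>C[C@@H]1[C@@H](C=O)[CH:3]=[CH:1][N:8]=[CH:4]1.[N:2]#[N:7]`

`CC[C@@H]1[C@@H](C)[C@@H:4]2[N:7]=[N:2][C@H:3]1[CH:1]=[N:8]2>>CC[C@@H]1[C@@H](C)[CH:4]=[N:8][CH:1]=[CH:3]1.[N:2]#[N:7]`

One class holds both reactions shown: taken from left to right as drawn, either one is a retro-Diels-Alder loss of dinitrogen from the bridged adduct of an azine and an alkene or allene.

The formyl member and the ethyl member start from one bridged skeleton. Two bridgehead carbons, C3 and C4, are joined by three bridges of two atoms each: the nitrogen-nitrogen double bond N2-N7, the carbon-nitrogen double bond N8-C1, and a pair of saturated ring carbons. The left-hand side of each reaction is this one bicyclic molecule. The right-hand side is two molecules: a six-membered ring with one nitrogen in it, and dinitrogen. The bonds C3-N2 and N7-C4 are gone on the right. N2-N7, double on the left, is the triple bond of dinitrogen on the right. C3-C1 rises to a double bond, C4-N8 rises to a double bond, and N8-C1 drops to a single bond. Of the two saturated ring carbons, the one bonded to C4 carries a methyl group in both members. The one bonded to C3 holds the one group that is changed: a formyl group in the formyl member, an ethyl group in the ethyl member. On both sides of each reaction, this group sits next to C3, on a carbon whose own ring bonds are untouched.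

Reactants and products keep their gas-phase structures, and the solvent model is applied to these in a single-point calculation; lower means further towards the negative; at 1.0 kcal/mol or less apart, two reaction energies are too close to call; for both members the reaction energy is taken between the separate, relaxed molecules of the two sides, right-hand side less left-hand side; the level B3LYP-D3(BJ)/def2-SVP and electronic energy are common to the four reaction energies.

In the gas phase the reaction energy of the formyl member is -30.9 kcal/mol and that of the ethyl member -29.3 kcal/mol; the formyl member's reaction energy is the lower of the two, by 1.6 kcal/mol.

For the reaction energy in a conductor-like polarizable continuum model of acetonitrile the calculation returns -27.9 kcal/mol for the formyl member and -26.4 kcal/mol for the ethyl member; the difference comes to 1.5 kcal/mol, and the lower value belongs to the formyl member.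

On paper, the ethyl member's reaction forwards and the formyl member's backwards add up to an exchange, whose energy is the ethyl member's reaction energy less the formyl member's.

Putting the conductor-like model of acetonitrile in place of the gas phase shifts the formyl member's reaction energy by +3.0 kcal/mol and the ethyl member's by +2.9 kcal/mol; the difference reads +1.6 kcal/mol in the gas phase and +1.5 kcal/mol in the conductor-like model of acetonitrile and so changes by 0.1 kcal/mol.

For 416 counted pairs from 385 reactions of the class, by size, reaction energies shift by 2.4 kcal/mol in the median and differences change by 0.3 kcal/mol; eight in ten differences change by no more than 0.7 kcal/mol; for the 191 pairs that can be ranked in the gas phase, the ranking in the conductor-like model of acetonitrile is the same in 157, reversed in none and too close to call in 34; the pairs counted for the class include this pair.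

Looking ahead to the next pair of this class, the difference in the conductor-like model of acetonitrile can be put equal to the one in the gas phase, a rule that is off by 0.7 kcal/mol or less eight times out of ten; in 157 of the 191 ranked pairs the lower member stays the same; single reaction energies are shifted at least twice as much, 2.4 kcal/mol against 0.3 kcal/mol in the median; whether the continuum model is right in itself, these counts do not say.

In this pair the difference changes by 0.1 kcal/mol, within the rule's 0.7 kcal/mol; the ranking is the same both times: the formyl member lies lower in the gas phase and in the conductor-like model of acetonitrile.

How often such an estimate holds was counted on some computed cases of the class; for further cases it may hold less often.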